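Look at what sits on the reacting atoms in `[CH:8]#[N+:6][NH-:5].C[C:7](Oc1ccccc1)=[CH2:2]>>C[C@:7]1(Oc2ccccc2)[NH:5][N:6]=[CH:8][CH2:2]1`. C7 carries a methyl group and a phenoxy group, C2 is a bare methylene end, and in the small partner C8 and N5 each bear one hydrogen. What must change? C8-C2 forms and N5-C7 forms, while C2-C7 drops to a single bond and N6-C8 drops to a double bond. The product is a five-membered ring.

As drawn, from left to right, this step is a 1,3-dipolar cycloaddition of a nitrile imine to an alkene.

What should you look for from these structures alone? The forecaster reasoned that the phenoxy oxygen would donate into the double bond and that C2 would be the electron-rich end. The forecaster expected the oxygen and the methyl group on C7 to ease the barrier by carrying partial positive charge. The two groups on C7 should work against that, and bending the linear dipole should supply the barrier. The forecaster reasoned that two sigma bonds replacing two pi bonds would carry the step downhill, and that relief of the charge-separated dipole would add to it.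

How high is the barrier, then? One saddle point can be quoted in several ways, so fix the convention before anything else. What follows is electronic energy at ωB97M-V/def2-TZVP on geometries from B3LYP-D3(BJ)/def2-SVP in the gas phase, with each barrier counted from the separated molecules, wherever nothing else is named. Your starting number is a barrier of 9.0 kcal/mol above the separated molecules, in electronic energy at ωB97M-V/def2-TZVP//B3LYP-D3(BJ)/def2-SVP in the gas phase. The blind forecast of 12.0 kcal/mol for the barrier in electronic energy above the separated molecules at ωB97M-V/def2-TZVP//B3LYP-D3(BJ)/def2-SVP in the gas phase proved 3.0 kcal/mol too high.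

Now keep the saddle point and change the kind of energy, one term at a time. The next entry is a barrier of 10.4 kcal/mol above the separated molecules, in electronic energy with zero-point energy at ωB97M-V/def2-TZVP//B3LYP-D3(BJ)/def2-SVP in the gas phase. After it you meet a barrier of 9.8 kcal/mol above the separated molecules, in enthalpy at ωB97M-V/def2-TZVP//B3LYP-D3(BJ)/def2-SVP in the gas phase. The free energy of activation is the difference in free energy between the saddle point and the reactants at a chosen temperature and standard state, the quantity that enters a rate constant. For this step the calculation arrives at a barrier of 22.5 kcal/mol above the separated molecules, in free energy (harmonic, 1 atm) at ωB97M-V/def2-TZVP//B3LYP-D3(BJ)/def2-SVP in the gas phase. A new treatment of the low modes brings a barrier of 22.6 kcal/mol above the separated molecules, in free energy (low modes after Grimme, 1 atm) at ωB97M-V/def2-TZVP//B3LYP-D3(BJ)/def2-SVP in the gas phase. What about the standard state? Switching it gives a barrier of 20.7 kcal/mol above the separated molecules, in free energy (low modes after Grimme, 1 M) at ωB97M-V/def2-TZVP//B3LYP-D3(BJ)/def2-SVP in the gas phase. The other treatment of the low modes, at that same state, stands at a barrier of 20.6 kcal/mol above the separated molecules, in free energy (harmonic, 1 M) at ωB97M-V/def2-TZVP//B3LYP-D3(BJ)/def2-SVP in the gas phase.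

Next, keep the geometries and change the method instead. The barrier in electronic energy above the separated molecules in the gas phase, always with the saddle point and the minima on both sides as optimised at B3LYP-D3(BJ)/def2-SVP, comes to 4.3 kcal/mol at B3LYP-D3(BJ)/def2-SVP, 9.8 kcal/mol at B3LYP/6-31G(d), 10.1 kcal/mol at M06-2X/def2-TZVP and 9.0 kcal/mol at ωB97M-V/def2-TZVP. Taken one at a time, from B3LYP-D3(BJ)/def2-SVP to B3LYP/6-31G(d)//B3LYP-D3(BJ)/def2-SVP the barrier, counted from the separated molecules, rises by 5.5 kcal/mol; both barriers are in electronic energy in the gas phase. Likewise, from B3LYP-D3(BJ)/def2-SVP to M06-2X/def2-TZVP//B3LYP-D3(BJ)/def2-SVP the barrier, counted from the separated molecules, rises by 5.8 kcal/mol; both barriers are in electronic energy in the gas phase.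

Where does the step lead? It ends with a -68.6 kcal/mol reaction energy between the separate, relaxed molecules of the two sides, in electronic energy at ωB97M-V/def2-TZVP//B3LYP-D3(BJ)/def2-SVP in the gas phase. The blind forecast of -52.0 kcal/mol for the reaction energy in electronic energy between the separate, relaxed molecules of the two sides at ωB97M-V/def2-TZVP//B3LYP-D3(BJ)/def2-SVP in the gas phase proved 16.6 kcal/mol too high. The path itself has a -62.8 kcal/mol reaction energy between the minima at the two ends of the path, in electronic energy at ωB97M-V/def2-TZVP//B3LYP-D3(BJ)/def2-SVP in the gas phase. The geometry's own level has a -55.8 kcal/mol reaction energy between the minima at the two ends of the path, in electronic energy at B3LYP-D3(BJ)/def2-SVP in the gas phase.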